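I start with what is drawn: `C/[C:7]([N:2]=[N+:5]=[N-:9])=[N:4]\c1ccccc1Cl>>C[c:7]1[n:2][n:5][n:9][n:4]1-c1ccccc1Cl`. C7 carries a methyl group. C7 also carries the azide chain through N2. N4 is double-bonded to C7 and bears the ortho-chlorophenyl ring. N9 is the end atom of the azide chain. The drawn product has a five-membered ring of one carbon and four nitrogens. One new bond closes that ring: N4-N9.

As drawn, from left to right, this step is an azide-tetrazole ring closure.

What should this cost? The forecaster reasoned that the lone pair on N4 could reach N9 with no prior isomerization. It expected the main cost to be bending the azide unit and distorting the framework around C7. It thought the methyl group should be a mild donor. It reasoned that the ortho-chlorophenyl group should withdraw somewhat. The forecaster judged that neither effect should be large. It argued that the open path to N9 and the methyl group should keep the barrier on the low side.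

And the energy of the whole step? The forecaster expected ring formation to release energy. It reasoned that the azide should already be a well-stabilized unit and that the new nitrogen-nitrogen single bond should be weak. That should limit the gain, in the forecaster's view.

Now I fix my terms. Barriers are counted from the reactant at its lowest located minimum; unless something else is named they are given in electronic energy, in the gas phase, at ωB97M-V/def2-TZVP//B3LYP-D3(BJ)/def2-SVP.

How high is the climb? The calculation gives a barrier of 15.3 kcal/mol in electronic energy above the reactant at its lowest located minimum at ωB97M-V/def2-TZVP//B3LYP-D3(BJ)/def2-SVP in the gas phase. The blind forecast of 18.0 kcal/mol for the barrier in electronic energy above the reactant at its lowest located minimum at ωB97M-V/def2-TZVP//B3LYP-D3(BJ)/def2-SVP in the gas phase was 2.7 kcal/mol too high.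

Next I ask where the count begins. The minimum at the reactant end of the path is a starting point of its own. From that minimum I read a barrier of 15.3 kcal/mol in electronic energy above the minimum at the reactant end of the path at ωB97M-V/def2-TZVP//B3LYP-D3(BJ)/def2-SVP in the gas phase.

Now I keep the structures and change the method. On the geometries optimised at B3LYP-D3(BJ)/def2-SVP, the saddle point's and those of the minima on both sides, the barrier in electronic energy above the reactant at its lowest located minimum in the gas phase comes to 14.5 kcal/mol at B3LYP-D3(BJ)/def2-SVP, 13.4 kcal/mol at B3LYP/6-31G(d), 12.7 kcal/mol at B3LYP-D3(BJ)/6-31G(d), 15.1 kcal/mol at PBE0-D3(BJ)/def2-TZVP and 15.3 kcal/mol at ωB97M-V/def2-TZVP.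

I take each shift in turn, starting from the level of the geometries. First comes the bare functional with another basis: going from B3LYP-D3(BJ)/def2-SVP to B3LYP/6-31G(d)//B3LYP-D3(BJ)/def2-SVP, in electronic energy in the gas phase, lowers the barrier, counted from the reactant at its lowest located minimum, by 1.2 kcal/mol. Putting the dispersion term back, going from B3LYP-D3(BJ)/def2-SVP to B3LYP-D3(BJ)/6-31G(d)//B3LYP-D3(BJ)/def2-SVP, in electronic energy in the gas phase, lowers the barrier, counted from the reactant at its lowest located minimum, by 1.9 kcal/mol. Then I change the functional and the basis: going from B3LYP-D3(BJ)/def2-SVP to PBE0-D3(BJ)/def2-TZVP//B3LYP-D3(BJ)/def2-SVP, in electronic energy in the gas phase, moves the barrier, counted from the reactant at its lowest located minimum, by 0.6 kcal/mol, which counts as about the same.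

Last comes the medium. I begin with toluene: going from the gas phase to a conductor-like polarizable continuum model of toluene at B3LYP-D3(BJ)/def2-SVP, in electronic energy, moves the barrier, counted from the reactant at its lowest located minimum, by 0.3 kcal/mol, which counts as about the same. Its second model comes next: going from the gas phase to the SMD (solvation model based on density) continuum model of toluene at B3LYP-D3(BJ)/def2-SVP, in electronic energy, moves the barrier, counted from the reactant at its lowest located minimum, by 0.9 kcal/mol, which counts as about the same. Now acetonitrile: going from the gas phase to a conductor-like polarizable continuum model of acetonitrile at B3LYP-D3(BJ)/def2-SVP, in electronic energy, moves the barrier, counted from the reactant at its lowest located minimum, by 0.5 kcal/mol, which counts as about the same. I finish the solvents with its second model: going from the gas phase to the SMD (solvation model based on density) continuum model of acetonitrile at B3LYP-D3(BJ)/def2-SVP, in electronic energy, lowers the barrier, counted from the reactant at its lowest located minimum, by 1.1 kcal/mol.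

Where does the step lead? The path has a reaction energy in electronic energy between the minima at the two ends of the path at ωB97M-V/def2-TZVP//B3LYP-D3(BJ)/def2-SVP in the gas phase that comes to -15.8 kcal/mol. The two sides have a reaction energy in electronic energy between the separate, relaxed molecules of the two sides at ωB97M-V/def2-TZVP//B3LYP-D3(BJ)/def2-SVP in the gas phase that comes to -15.8 kcal/mol. The geometry's own method has a reaction energy in electronic energy between the minima at the two ends of the path at B3LYP-D3(BJ)/def2-SVP in the gas phase that comes to -9.9 kcal/mol. The blind forecast of -9.0 kcal/mol for the reaction energy in electronic energy between the separate, relaxed molecules of the two sides at ωB97M-V/def2-TZVP//B3LYP-D3(BJ)/def2-SVP in the gas phase was 6.8 kcal/mol too high.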